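Start with the drawing and with what sits on the reacting atoms: `[CH:4]#[N+:5][NH-:8].CS(=O)(=O)[C:9](C)=[CH2:7]>>CS(=O)(=O)[C@:9]1(C)[NH:8][N:5]=[CH:4][CH2:7]1`. The step drawn here, read from left to right, is a 1,3-dipolar cycloaddition of a nitrile imine to an alkene. The nitrile imine `[CH:4]#[N+:5][NH-:8]` is the parent one, with hydrogen as its sole substituent: C4 carries one hydrogen and is triply bonded to N5, N5 carries the formal positive charge and no hydrogen, and N8 carries one hydrogen and the formal negative charge. The alkene `[CH2:7]=[C:9](C)S(C)(=O)=O` is unsymmetrical. Its C7 end is a bare methylene. Its C9 end carries two groups, a methyl group and a methylsulfonyl group, and the sulfur of that group is bonded straight to C9. Two bonds form: C4-C7 joins the carbon end of the nitrile imine to the methylene end of the alkene, and N8-C9 joins the nitrogen end to the substituted end of the alkene. C7-C9 drops to a single bond. C4-N5 drops to a double bond. N5 and N8 are joined by a single bond as drawn on each side of the arrow. The product `C[C@:9]1(S(C)(=O)=O)[CH2:7][CH:4]=[N:5][NH:8]1` has a ring of five atoms, running C4, C7, C9, N8, N5, and carries no formal charges. In it C4 bears one hydrogen and C7 is a ring methylene. C9 bears the methyl group, the methylsulfonyl group, C7 and N8, four different substituents, and the drawing gives one configuration there. N8 bears one hydrogen. Counted from the complex of the two partners: electronic energies, gas phase, geometries from B3LYP-D3(BJ)/def2-SVP throughout. Counted from the separated molecules this step's barrier at B3LYP-D3(BJ)/def2-SVP is negative, -3.4 kcal/mol: the two first bind to a complex 11.6 kcal/mol below them, and the saddle point still lies below where they started; so the barriers here count from that complex. One caution: in a basis of this size each partner borrows the other's basis functions once the two are close, which lowers the complex and the transition state by a few kcal/mol against the separated molecules (basis-set superposition). The barrier of this step: 8.2 kcal/mol at B3LYP-D3(BJ)/def2-SVP; 8.7 kcal/mol at ωB97M-V/def2-TZVP; the move, +0.5 kcal/mol. Among the 285 steps of its class computed alike the median move is +1.8 kcal/mol; between +0.5 kcal/mol and +3.1 kcal/mol lie eight of ten: this step lies at the lower edge of that span. In eight of ten or more of these steps the class's median, added to the barrier at B3LYP-D3(BJ)/def2-SVP, gave the barrier at ωB97M-V/def2-TZVP to within 1.3 kcal/mol: on a next step of the class computed alike allow for that much. This step's own sum, 10.0 kcal/mol, misses its barrier at ωB97M-V/def2-TZVP by 1.3 kcal/mol: within the allowance; without the median added the miss is 0.5 kcal/mol; this step is itself among the 285 steps counted.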